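A: The forecaster saw the structures, the bonds that change, the level, the medium and what was asked, and it saw no number of the calculation. The step as drawn is `C[Se@:5](=[O:9])[CH:3]1CCC(C(F)(F)F)(C(F)(F)F)C[CH2:6]1>>C[Se:5][OH:9].FC(F)(F)C1(C(F)(F)F)CC[CH:3]=[CH:6]C1`.

B: Name it, and walk me through the atoms.

A: As drawn, from left to right, this step is a selenoxide syn elimination.

A: The reactant `C[Se@:5](=[O:9])[CH:3]1CCC(C(F)(F)F)(C(F)(F)F)C[CH2:6]1` has a six-membered carbon ring. Se5 carries a methyl group and O9, and it is bonded to the ring at C3. H6 sits on the neighbouring ring carbon C6. The two trifluoromethyl groups share one ring carbon, which is bonded to neither C3 nor C6.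

B: Which bonds have to change?

A: H6-O9 forms, H6-C6 breaks and C3-Se5 breaks. C6-C3 rises to a double bond in the ring, and Se5-O9 drops to a single bond. Se5 departs with its methyl group and with O9, which now bears the former H6.

B: What did the forecaster make of that, working from the drawing alone?

A: The forecaster reasoned that the selenoxide oxygen was strongly basic. It argued that the carbon-selenium bond was long and weak. It thought that such a step should have a low barrier. The forecaster judged that the two trifluoromethyl groups would neither speed nor hinder the step much.

B: And the saddle point?

A: The forecaster assumed a strongly exothermic step, and it concluded that the transition state would be early. At such a point H6 should still stand closer to C6 than to O9. C3-Se5 should be stretched only in part. It also guessed a value for the barrier and for each of these two bonds.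

B: How high is the climb, then?

A: Start with the convention for the energies. Here the level is ωB97M-V/def2-TZVP//B3LYP-D3(BJ)/def2-SVP in the gas phase, energies are told in electronic energy and a barrier is measured from the reactant at its lowest located minimum, save where something else is named. On the geometries optimised at B3LYP-D3(BJ)/def2-SVP, the saddle point's and those of the minima on both sides, the barrier in electronic energy above the reactant at its lowest located minimum in the gas phase comes to 19.4 kcal/mol at B3LYP-D3(BJ)/def2-SVP, 21.8 kcal/mol at B3LYP-D3(BJ)/6-31G(d), 21.4 kcal/mol at B3LYP-D3(BJ)/def2-TZVP, 26.6 kcal/mol at ωB97X-D/def2-TZVP and 26.1 kcal/mol at ωB97M-V/def2-TZVP. The blind forecast of 18.0 kcal/mol for the barrier in electronic energy above the reactant at its lowest located minimum at ωB97M-V/def2-TZVP//B3LYP-D3(BJ)/def2-SVP in the gas phase proved 8.1 kcal/mol too low.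

B: Now the hydrogen in transit. What do the optimised structures have for it?

A: The carbon side begins with an H6-C6 distance of 1.10 Å at the reactant end of the path and comes to an H6-C6 distance of 1.29 Å at the transition state. The oxygen side finishes at an H6-O9 distance of 0.97 Å at the product end of the path, and the saddle point stands at an H6-O9 distance of 1.32 Å at the transition state. The forecast of 1.38 Å for H6-O9 proved 0.06 Å too long, which counts as a hit.

B: And the bond to selenium?

A: The computed path has a C3-Se5 distance of 2.05 Å at the reactant end of the path and a C3-Se5 distance of 2.51 Å at the transition state. The forecast of 2.32 Å for C3-Se5 proved 0.19 Å too short.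

B: How do H6, C6, C3 and Se5 lie at that point?

A: The saddle point has an angle H6-C6-C3-Se5 of -12° at the transition state.

B: Where does the charge go?

A: The scale comes first. Charges are IAO charges and bond orders are Wiberg bond orders in the IAO basis, at B3LYP-D3(BJ)/def2-SVP. The path starts with 1.04 e on Se5 at the reactant end of the path and has 0.69 e on Se5 at the transition state. The ring carbon bonded to selenium has -0.24 e on C3 at the reactant end of the path and -0.11 e on C3 at the transition state.

B: And the bonds themselves, at the saddle point?

A: The calculation has a bond order of 0.38 for H6-O9, a bond order of 0.51 for H6-C6 and a bond order of 0.44 for C3-Se5. The ring bond stands at a bond order of 1.31 for C6-C3.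

B: Do the two bonds to H6 keep pace?

A: At the transition state, H6-C6 and H6-O9 are about equally far along. Across the whole set, the three forming and breaking bonds have made 45% of their change in bond order on average at the transition state, with a synchronicity of 0.99 at the transition state. The path runs in one stage.

B: So where along the path does the saddle point lie?

A: The blind forecast that the transition state would be early does not hold: the saddle point is central.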